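In `C[Se@:2](=[O:8])[C@:7]1(C2CCCC2)CC[CH2:4]1>>C[Se:2][OH:8].C1CCC([C:7]2=[CH:4]CC2)C1`, C7 of the reactant carries Se2, a cyclopentyl group, C4 and a ring methylene carbon. C4 is a ring carbon with two hydrogens, one of them H4. Se2 carries a methyl group besides C7, and it is drawn with a double bond to O8.

As drawn, from left to right, this step is a selenoxide syn elimination.

What is each molecule? The left side is one molecule, a four-membered carbon ring with the cyclopentyl group and the selenium group on the same ring carbon. The right side has two molecules. One is a small selenium compound in which Se2 is bonded to the methyl carbon and to O8, and O8 is bonded to the former H4. The other is a hydrocarbon, a four-membered carbon ring with a double bond between C4 and C7, the cyclopentyl group on C7 and one hydrogen on C4.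

Which atoms take part? Read along the bonds of the reactant, they form one chain: O8, Se2, C7, C4, H4.

Which bonds change? H4 passes from C4 to O8, so H4-O8 is the new bond, joining the two ends of that chain, and H4-C4 is lost. C7-Se2 breaks. C4-C7 rises to a double bond. The selenium-oxygen bond is drawn double on the left and single on the right.

One set of geometries, optimised at B3LYP-D3(BJ)/def2-SVP, serves both levels; by reaction energy is meant the difference between the separate, relaxed molecules of the two sides; the energies are electronic, in the gas phase.

This step's reaction energy reads 5.8 kcal/mol at M06-2X/def2-TZVP and 7.0 kcal/mol at ωB97M-V/def2-TZVP: the reaction energy shifts by +1.2 kcal/mol.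

Over 99 counted steps of this class, the shift has its median at +1.0 kcal/mol; +0.6 kcal/mol to +1.4 kcal/mol holds eight of ten; this step, one of those counted, lies inside that span.

Given a further step of the class, add 1.0 kcal/mol to the value at M06-2X/def2-TZVP, and the result estimates its reaction energy at ωB97M-V/def2-TZVP, usually to within 0.4 kcal/mol, as far as that span reaches from the median; such a margin covers the move from one level to the other and says nothing of the error left at the second.

Worked on this step, 5.8 kcal/mol plus 1.0 kcal/mol makes 6.8 kcal/mol, against 7.0 kcal/mol at ωB97M-V/def2-TZVP, a gap of 0.2 kcal/mol, inside the margin.

How often such an estimate holds was counted on some computed cases of the class; for further cases it may hold less often.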